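`O=[C:6]=[C:4](Cl)Cl.[CH:7]#[CH:2]`

Start with what sits on the reacting carbons. C4 carries two chlorines and is double-bonded to C6. C6 carries the ketene oxygen and nothing else. C7 and C2 each carry a single hydrogen and are joined to each other by a triple bond, with no other group on either. The drawn reaction is `O=[C:6]=[C:4](Cl)Cl.[CH:7]#[CH:2]>>O=[C:6]1[C:4](Cl)(Cl)[CH:2]=[CH:7]1`. The step drawn here, read from left to right, is a [2+2] cycloaddition of a ketene with an alkyne to a cyclobutenone. Two bonds form, C4-C2 and C6-C7. The drawn product has a four-membered ring. In it C4 still carries both chlorines, C6 still carries the oxygen, C4-C6 has dropped to a single bond, and C7 and C2 are joined by a double bond.

From these structures the forecaster reasoned that C6 would be the electrophilic centre of the ketene. It thought that the carbon-oxygen bond would pull electron density toward oxygen and leave C6 poor in electrons. It expected the alkyne to attack C6 while C4 stayed distant from C2. The forecaster concluded that C6-C7 would change before C4-C2. It pictured a path in two stages, with the C6-C7 bond forming first and the ring closing only then. The forecaster reasoned that the two chlorines should make C6 still more electrophilic and so lower the barrier. It thought that an unactivated alkyne should be a poor donor and raise the barrier again. It judged that the height of the barrier would come from a balance of these two. The forecaster reasoned that the second bond would only be beginning when the first was well formed. It concluded that the transition state should sit at a central position on the path.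

Now the calculation. Energies are given in electronic energy at B3LYP-D3(BJ)/def2-SVP in the gas phase, unless something else is named, and a barrier is counted from the complex of the two partners. By bond order is meant the Wiberg bond order in the IAO basis, by charge the IAO charge.

Where does the transition state lie? The transition state comes at 21% of the stretch of the path in which the bonds change. The blind forecast that the transition state would be central does not hold: judged by how far the bond changes have come, the transition state is early. Take the two forming bonds C6-C7 and C4-C2 at that point: 21% into the stretch of the path in which the bonds change, the electronic energy at B3LYP-D3(BJ)/def2-SVP in the gas phase stands at 19.3 kcal/mol above the complex of the two partners; C4-C2 is 2.84 Å long (bond order 0.14), C6-C7 is 1.76 Å long (0.52). The climb to the transition state comes out as a barrier in electronic energy above the complex of the two partners at B3LYP-D3(BJ)/def2-SVP in the gas phase that comes to 19.3 kcal/mol. Beside it stands a barrier in electronic energy above the complex of the two partners at ωB97M-V/def2-TZVP//B3LYP-D3(BJ)/def2-SVP in the gas phase that comes to 24.7 kcal/mol. On the height of this climb, the blind forecast of 23.0 kcal/mol for the barrier in electronic energy above the complex of the two partners at B3LYP-D3(BJ)/def2-SVP in the gas phase lies 3.7 kcal/mol over the calculated value.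

Do C6-C7 and C4-C2 change together or one after the other? The blind forecast that C6-C7 would change before C4-C2 along the path holds: along the path C6-C7 changes before C4-C2. C6-C7 is half changed at 21% of the stretch of the path in which the bonds change, and C4-C2 is half changed at 66% of that stretch. As for the shape of the path, the blind forecast that the path would run in two stages does not hold: the path has a single stage.

Then C4-C2 is the bond to look at: 76% into the stretch of the path in which the bonds change, the electronic energy at B3LYP-D3(BJ)/def2-SVP in the gas phase stands at 7.3 kcal/mol above the complex of the two partners; C4-C2 is 2.14 Å long (bond order 0.63), C6-C7 is 1.52 Å long (0.92). At 76% of that stretch the path is not yet at its end: the energy there lies 60.5 kcal/mol above the minimum at the product end of the path. The calculation gives a reaction energy in electronic energy between the minima at the two ends of the path at B3LYP-D3(BJ)/def2-SVP in the gas phase that comes to -53.2 kcal/mol.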